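Look at what sits on the reacting atoms in `CC(C)([N+](=O)[O-])[C:4]#[CH:1].C[S:9][OH:2]>>CC(C)([N+](=O)[O-])[C:4](=[CH2:1])[S@@:9](C)=[O:2]`. C4 and C1 are the two ends of a carbon-carbon triple bond: C1 carries a hydrogen, and C4 carries a carbon that holds two methyl groups and a nitro group. In the partner molecule, S9 bears a methyl group and O2, and O2 bears H2. As drawn, from left to right, this step is a syn addition of a sulfenic acid to an alkyne over five centres, giving the vinyl sulfoxide. Which bonds change, then? Start at sulfur: C4-S9 forms, joining S9 to the alkyne carbon that carries the nitro-bearing carbon. Where does H2 go? O2-H2 breaks, H2 passes from O2 to C1, and C1-H2 forms. C1-C4, a triple bond in the alkyne, is a double bond in the product. What do you find at the reacting atoms in the product? C1 is a methylene end with two hydrogens. C4 holds C1, S9 and the carbon with the nitro group. S9 is a stereocentre, drawn with its methyl group, C4 and a doubly bound O2.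

As its zero a barrier has the separated molecules; every barrier here is an electronic energy at B3LYP-D3(BJ)/def2-SVP; every structure stays as optimised in the gas phase; a solvent model changes the energy alone. This step's barrier is 2.2 kcal/mol in the gas phase and 7.0 kcal/mol in a conductor-like polarizable continuum model of acetonitrile, and the shift is +4.8 kcal/mol. Looking at all 338 counted steps of this class, the shift of the barrier has +3.0 kcal/mol as its median and +2.3 kcal/mol to +3.7 kcal/mol as the span of eight in ten; this step, itself counted, lies above that span. When a further step of the class is taken up, the barrier in the conductor-like model of acetonitrile is estimated as the one in the gas phase plus 3.0 kcal/mol, in most cases within 0.7 kcal/mol, the farthest that the span runs from its median; what the margin covers is the shift's spread among the counted steps, not a model's error. For the step at hand, 2.2 kcal/mol plus 3.0 kcal/mol gives 5.2 kcal/mol; in the conductor-like model of acetonitrile the calculation finds 7.0 kcal/mol, so that 1.8 kcal/mol lies between the two, outside the margin; the barrier in the gas phase, left as it is, lies 4.8 kcal/mol from the value computed in the conductor-like model of acetonitrile.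

How often such an estimate holds was counted on some computed cases of the class; for further cases it may hold less often.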